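In `[CH:1]#[N+:3][S-:6].C1C[CH:5]=[CH:8]C1>>C1C[C@@H:5]2[CH:1]=[N:3][S:6][C@@H:8]2C1` two bonds have to be made, C1-C5 and S6-C8, and two bonds already present have to give up multiple-bond character, C1-N3 and C5-C8. The step drawn here, read from left to right, is a 1,3-dipolar cycloaddition of a nitrile sulfide to an alkene.

Take the two partners one at a time, as you would at the board. What does the nitrile sulfide look like? It is a chain of three atoms, C1, N3 and S6. C1 is joined to N3 by a triple bond, and N3 is joined to S6 by a single bond. N3 carries a formal positive charge and S6 a formal negative charge. And what sits on C1? One hydrogen and nothing else, which makes this the parent nitrile sulfide, with no substituent at its carbon end.

Now the alkene. It is cyclopentene, a five-membered carbon ring with one double bond. C5 and C8 are the two ends of that double bond. Each carries one hydrogen and one ring methylene group, and a chain of three methylene groups links C5 back to C8. You find no heteroatom and no further substituent on or next to these two atoms, and the two ends are drawn alike.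

What happens across the arrow? Follow the labels. The carbon end of the dipole, C1, bonds to C5, and the sulfur end, S6, bonds to C8. C1-C5 forms. S6-C8 forms. C1-N3 drops to a double bond, and C5-C8 drops to a single bond. Does anything break outright? Nothing does: every atom stays joined to its old neighbours, and the formal charges on N3 and S6 are gone.

And what have you got at the end? A molecule of two five-membered rings that share one bond. The shared bond is C5-C8, and the new ring runs through C5, C1, N3, S6 and C8. C1 still carries its hydrogen. C5 and C8 each keep one hydrogen and stand in the product as stereocentres, each drawn with a defined configuration.

Energies are electronic, at B3LYP-D3(BJ)/def2-SVP in the gas phase, counted from the complex of the two partners; how far a bond has come means the share made of its change in Wiberg bond order between the path's two ends. The barrier comes to 8.0 kcal/mol, the reaction energy to -44.3 kcal/mol. The saddle point has C1-C5 at 2.24 Å (bond order 0.27) and S6-C8 at 2.91 Å (bond order 0.21). There the two forming bonds have come 24% of their way on the mean; in its class, 410 steps computed alike, the median is 27% and eight of ten lie between 22% and 32%: this step lies inside that span. Halved at the median of their reaction energies, -33.6 kcal/mol, these steps show a median of 26% at the saddle points of the more downhill half and of 29% in the other half: in this class the bonds have come less far at the saddle points of the more downhill steps; this step is of the more downhill half. Three classes computed alike, in the order of their median reaction energies, each with that median and with the median of how far the bonds have come at its saddle points: this step's class, 410 steps: -33.6 kcal/mol, 27%; a [2+2] cycloaddition of a ketene with an alkene to a cyclobutanone, 53 steps: -28.4 kcal/mol, 41%; a retro-Diels-Alder loss of an alkyne from a 7-oxanorbornadiene to a furan, 90 steps: +11.2 kcal/mol, 60%. On a next step of this step's class allow for 5 points to either side of the class's median: eight of ten or more of its steps lie within that; less far the more downhill that next step is. At the more reliable ωB97M-V/def2-TZVP the median reaction energy for this step's class would be about -44 kcal/mol in place of -33.6 kcal/mol.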